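On seeing `[H]/N=[CH:2]/[N:4]([C-:1]=C)/[N:7]=[O+]/[H]` drawn beside `[H]/N=[CH:2]/[C:1](=C)/[N:4]=[N:7]\O`, the forecaster thought of a shift of a carbon group from nitrogen to the neighbouring carbon. As drawn, C1 carries the formal negative charge and is bonded to N4. C2 sits on that same N4. In the reaction C1-C2 forms and C2-N4 breaks, so C2 moves across to the atom next door. At the other side of N4 stands N7, whose oxygen neighbour bears the formal positive charge and a hydrogen. In the product no formal charges are left, and the oxygen is drawn as a plain hydroxyl group.

The forecaster reasoned that the reactant would gain a great deal by losing its separated charges. It thought that the pair freed on N4 would go into a double bond to N7. The forecaster argued that C2 should migrate easily because the nitrogen doubly bonded to it could take up the density passing through. The forecaster pictured a strongly nucleophilic C1 already close to an electrophilic C2. From a very favourable step with such partners it expected a low barrier and an early transition state. The forecaster judged that C1-C2 should still be long there, and that C2-N4 should have stretched only slightly from an ordinary single bond.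

Now to the geometry of the optimised structures. C2 starts out with a C2-N4 distance of 1.45 Å at the reactant end of the path. At the saddle point the calculation finds a C2-N4 distance of 1.62 Å at the transition state. The forecast of 1.55 Å for C2-N4 came out 0.07 Å too short, which counts as a hit. The new contact shows a C1-C2 distance of 1.86 Å, on its way to a C1-C2 distance of 1.48 Å at the product end of the path. For this distance, the blind forecast of 2.15 Å for C1-C2 at the transition state came out 0.29 Å too long. The saddle point has a single imaginary frequency of 571i cm-1, and of the stretching of the two forming and breaking bonds in the imaginary mode, C1-C2 makes up 64%.

How far have the bonds themselves come at that point? A word on the bookkeeping: the bond orders are of Wiberg's kind, in the IAO basis and the charges are IAO charges, at B3LYP-D3(BJ)/def2-SVP. The computed structure has a bond order of 0.44 for C1-C2 at the transition state and a bond order of 0.64 for C2-N4. The link from N4 to its nitrogen neighbour shows a bond order of 1.47 for N7-N4. Expressed as progress, C1-C2 has made 42% of its change in bond order, and C2-N4 has made 33% of its change in bond order. Across both, the two forming and breaking bonds have made 38% of their change in bond order on average. As to where the saddle point lies, the blind forecast that the transition state would be early holds: the saddle point is early. On the course of the change, along the path the bonds change in one stage.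

What remains is the energy, and a convention is needed for it: what follows is electronic energy at ωB97M-V/def2-TZVP on geometries from B3LYP-D3(BJ)/def2-SVP in the gas phase wherever nothing else is named, with each barrier counted from the minimum at the reactant end of the path. From end to end the step comes with a reaction energy of -55.4 kcal/mol in electronic energy between the minima at the two ends of the path at ωB97M-V/def2-TZVP//B3LYP-D3(BJ)/def2-SVP in the gas phase. To move C2 across, the molecule has to pass a barrier of 27.7 kcal/mol in electronic energy above the minimum at the reactant end of the path at ωB97M-V/def2-TZVP//B3LYP-D3(BJ)/def2-SVP in the gas phase. The blind forecast of 10.0 kcal/mol for the barrier in electronic energy above the minimum at the reactant end of the path at ωB97M-V/def2-TZVP//B3LYP-D3(BJ)/def2-SVP in the gas phase came out 17.7 kcal/mol too low.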